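In `N#Cc1cccc([C@@H:5]2[CH:3]=[CH:1][CH:9]=[CH:2]2)c1>>N#Cc1cccc([C:5]2=[CH:3][CH:1]=[CH:9][CH2:2]2)c1`, the reacting atom C5 carries the hydrogen H5 and a benzene ring, itself substituted by a cyano group in the meta position, while its ring neighbours C3 and C2 each carry a single hydrogen.

As drawn, from left to right, this step is a [1,5]-sigmatropic hydrogen shift.

The reactant `N#Cc1cccc([CH:5]2[CH:3]=[CH:1][CH:9]=[CH:2]2)c1` is a cyclopentadiene whose five-membered ring is made up of the carbons C5, C3, C1, C9 and C2. C5 is its one saturated ring atom, joined to C3 and C2 by single bonds. The two ring double bonds are C3-C1 and C9-C2, linked through the single bond C1-C9. C1 and C9 bear one hydrogen each and no substituent. No atom of the benzene ring or the cyano group is among the reacting atoms, and every bond in them stays as drawn.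

One bond forms, one breaks, and four change order. H5-C5 breaks and H5-C2 forms, so H5 passes from C5 to its ring neighbour C2. C5-C3 rises to a double bond, C3-C1 drops to a single bond, C1-C9 rises to a double bond, and C9-C2 drops to a single bond.

The product `N#Cc1cccc([C:5]2=[CH:3][CH:1]=[CH:9][CH2:2]2)c1` is again a cyclopentadiene, with new double bonds at C5-C3 and C1-C9. C5 now bears the benzene ring and no hydrogen, and C2 is a methylene group that holds the former H5 beside its original hydrogen.

Gas phase, electronic energies, barriers from the reactant at its lowest located minimum; the geometries come from B3LYP-D3(BJ)/def2-SVP. This step's barrier reads 23.5 kcal/mol at B3LYP-D3(BJ)/def2-SVP and 24.8 kcal/mol at B3LYP-D3(BJ)/def2-TZVP, a move by +1.3 kcal/mol. That move has a median of +1.4 kcal/mol in its class (502 steps computed alike) and runs from +0.7 kcal/mol to +1.9 kcal/mol in eight of ten: this step lies inside that span. The barrier at B3LYP-D3(BJ)/def2-SVP with the class's median added came within 0.7 kcal/mol of the barrier at B3LYP-D3(BJ)/def2-TZVP in eight of ten or more of these steps: allow for as much on a next step of the class. Held against this step: the sum, 24.9 kcal/mol, lies 0.1 kcal/mol from the barrier at B3LYP-D3(BJ)/def2-TZVP, 24.8 kcal/mol: inside the allowance.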